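`C/[N:2]=[CH:1]/[CH:3]=[C:5](/c1cccc(Cl)c1)[O:4][C:8](C)=O`

The bonds to watch are N2-C8 and O4-C8 in `C/[N:2]=[CH:1]/[CH:3]=[C:5](/c1cccc(Cl)c1)[O:4][C:8](C)=O>>C[N:2](/[CH:1]=[CH:3]\[C:5](c1cccc(Cl)c1)=[O:4])[C:8](C)=O`.

The step drawn here, read from left to right, is a 1,5-shift of an acyl group from oxygen to nitrogen.

The molecule on the left is an imine joined to an enol acetate. N2 carries a methyl group and is double-bonded to C1. C1 and C3 each carry one hydrogen and are joined by a single bond. C3 is double-bonded to C5, and C5 carries a meta-chlorophenyl group and the ester oxygen O4. O4 is tied to the acetyl carbon C8, which has its own carbonyl oxygen and a methyl group.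

The molecule on the right is an enaminone. N2-C8 is the new bond, and O4-C8 is lost: C8 passes from O4 to N2, taking its carbonyl oxygen and methyl group with it. C8 is an ester carbonyl carbon on the left and an amide carbonyl carbon on the right. N2 is an amide nitrogen here, with single bonds to its methyl group, C1 and C8.

The drawing of the chain also changes. N2-C1 drops to a single bond. C1-C3 rises to a double bond. C3-C5 drops to a single bond. C5-O4 rises to a double bond. O4 is a ketone oxygen on the right, and C5 is a ketone carbon bonded to the aryl ring and C3. The double bond between C1 and C3 has N2 at one end and the ketone carbon C5 at the other. Neither molecule carries a formal charge.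

The geometries come from B3LYP-D3(BJ)/def2-SVP and stay the same at both levels; a reaction energy is the difference between the reactant and the product, each at its lowest located minimum; the energies are electronic, in the gas phase.

This step's reaction energy is -12.5 kcal/mol at B3LYP-D3(BJ)/def2-SVP and -10.1 kcal/mol at B3LYP-D3(BJ)/def2-TZVP, a shift of +2.4 kcal/mol.

Within the class, over 156 counted steps, the median shift is +1.5 kcal/mol, with eight of ten between +0.6 kcal/mol and +2.4 kcal/mol; among those counted, this step lies at the upper end of that span.

On a further step of the class, add 1.5 kcal/mol to its reaction energy at B3LYP-D3(BJ)/def2-SVP to estimate the one at B3LYP-D3(BJ)/def2-TZVP; 0.9 kcal/mol is the margin, as far as that span reaches from the median; the margin tells how well the one level can stand in for the other in this class, not how accurate either is.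

Worked on this step, -12.5 kcal/mol plus 1.5 kcal/mol makes -11.0 kcal/mol; at B3LYP-D3(BJ)/def2-TZVP the calculation gives -10.1 kcal/mol; the difference, 0.9 kcal/mol, is inside the margin.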